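`c1cc([C@@H:9]2[CH:5]=[CH:1][CH2:2][N:4]=[N:3]2)co1>>c1cc(/[CH:9]=[CH:5]\[CH:1]=[CH2:2])co1.[N:3]#[N:4]`

`O=[N+]([O-])c1cccc([C@H:9]2[CH:5]=[CH:1][CH2:2][N:4]=[N:3]2)c1>>O=[N+]([O-])c1cccc(/[CH:9]=[CH:5]\[CH:1]=[CH2:2])c1.[N:4]#[N:3]`

One class holds both reactions shown: taken from left to right as drawn, either one is a retro-Diels-Alder loss of dinitrogen from a 3,6-dihydropyridazine to a diene.

One group is exchanged between the two structures: the 3-furyl group of the 3-furyl member stands as a 3-nitrophenyl group in the 3-nitrophenyl member. On the left-hand side of each reaction stands one molecule, a six-membered ring of four carbons and two nitrogens, running C9, C5, C1, C2, N4, N3 and back to C9. C5-C1 and N4-N3 are its double bonds, C2 is a methylene carbon, and C9 bears the varied group. On the right-hand side stand two molecules: dinitrogen, made up of N3 and N4, and an open chain of four carbons, C9, C5, C1, C2, with C2 as its methylene end. The same bonds change in both members. C9-N3 and C2-N4 break. N4-N3 rises to a triple bond. C9-C5 and C1-C2 each rise to a double bond, and C5-C1 drops to a single bond. The varied group sits on C9, an atom whose bonds change: on the left-hand side C9 joins it to N3 and C5 in the ring, and on the right-hand side C9 joins it to the diene as a terminus of that chain. Each group is attached to C9 through a ring carbon. The ring oxygen of the 3-furyl group and the nitro group of the 3-nitrophenyl group lie further off, on both sides of the reaction.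

Either member's reaction energy is a difference between the separate, relaxed molecules of the two sides: right-hand side less left-hand side; at neither level is a structure relaxed again: reactants and products stand as optimised at B3LYP-D3(BJ)/def2-SVP; reaction energies are ranked with their signs, the more negative being the lower, and not ranked at 1.0 kcal/mol or less apart; the reaction energies compared are electronic ones, for the gas phase.

The 3-furyl member's reaction energy at B3LYP-D3(BJ)/def2-SVP amounts to -36.5 kcal/mol, the 3-nitrophenyl member's to -34.7 kcal/mol: a difference of 1.8 kcal/mol, and the 3-furyl member lies lower.

At B3LYP-D3(BJ)/def2-TZVP, -42.6 kcal/mol is computed as the reaction energy of the 3-furyl member, -41.0 kcal/mol as that of the 3-nitrophenyl member: the 3-furyl member is lower in reaction energy by 1.6 kcal/mol.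

The difference, the 3-nitrophenyl member's reaction energy less the 3-furyl member's, is itself a reaction energy: that of a formal exchange, the 3-nitrophenyl member's reaction run forwards and the 3-furyl member's run backwards.

The 3-furyl member's reaction energy shifts by -6.1 kcal/mol between B3LYP-D3(BJ)/def2-SVP and B3LYP-D3(BJ)/def2-TZVP; the 3-nitrophenyl member's shifts by -6.3 kcal/mol: the difference goes from +1.8 kcal/mol to +1.6 kcal/mol, a change of 0.2 kcal/mol.

Within the class (315 counted pairs from 253 reactions), the median sizes are 6.1 kcal/mol for the shift of a reaction energy and 0.3 kcal/mol for the change of a difference; in eight pairs out of ten the change stays at 0.7 kcal/mol or less; ranking is possible at B3LYP-D3(BJ)/def2-SVP for 240 pairs: at B3LYP-D3(BJ)/def2-TZVP the ranking comes out the same in 224, opposite in none, too close to call in 16; this pair is one of the pairs counted for the class.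

Given a further pair from this class, carry the difference at B3LYP-D3(BJ)/def2-SVP over unchanged; eight times out of ten the difference at B3LYP-D3(BJ)/def2-TZVP lies within 0.7 kcal/mol of that; of the 240 ranked pairs the ranking survives in 224; for a single reaction energy the median shift is 6.1 kcal/mol: at least twice a difference's 0.3 kcal/mol; whether either level is right in itself, these counts do not say.

Carried over unchanged, this pair's difference would be off by 0.2 kcal/mol, within the 0.7 kcal/mol allowed; and the 3-furyl member keeps the lower reaction energy from B3LYP-D3(BJ)/def2-SVP to B3LYP-D3(BJ)/def2-TZVP.

How often such an estimate holds was counted on some computed cases of the class; for further cases it may hold less often.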